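How high is the barrier for this one step, and what do the reacting atoms look like at the transition state? Take the drawing and keep it in front of you: `c1(nc(=O)n(cc1)[C@H]1O[C@@H](C[OH:4])OC1)NC(=O)c1ccccc1.c1(N(C)C)cc[n+:8](cc1)[C:2](=O)C.O=[C:9]([O-:1])C>>N(C(c1ccccc1)=O)c1ccn([C@H]2O[C@H](OC2)C[O:4][C:2](=O)C)c(=O)n1.O=[C:9]([OH:1])C.c1c[n:8]ccc1N(C)C`. The drawing shows an acyl transfer from an acyl pyridinium ion to an alcohol, with a carboxylate taking the proton.

Which bonds have to form? Read the labels and you find two: O4-C2 forms, and H4-O1 forms. Which have to break? Again two: C2-N8 breaks, and O4-H4 breaks.

Now look at what sits on those atoms. In the acetyl dimethylaminopyridinium, C2 carries a methyl group and a carbonyl oxygen, and it is bonded to N8, the ring nitrogen with the formal positive charge. A dimethylamino group stands on the ring carbon opposite N8. In the substrate, O4 is a hydroxyl oxygen on a methylene carbon, and H4 is its hydrogen. That methylene group hangs on a five-membered ring with two ring oxygens. The same ring bears a six-membered ring with a benzoyl amide group on it. In the acetate, O1 is the oxygen drawn with the formal negative charge, and it sits on C9.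

So three partners share this step, and you have two questions to carry. How close is O4 to C2 in the transition structure, and how much of C2-N8 remains? Where does H4 stand between O4 and O1?

Take the lengths. The optimised structure has 2.02 Å for O4-C2 and 1.11 Å for H4-O1 and 1.53 Å for C2-N8 and 1.32 Å for O4-H4 in the transition state. What do those bonds measure on either side of it? The bonds that break show C2-N8 at 1.47 Å at the start of the path and O4-H4 at 1.02 Å at the path's start. The bonds that form show O4-C2 measuring 1.37 Å at the path's product end and H4-O1 at 0.98 Å at the end of the path.

A second measure comes in here: GFN2-xTB provided the Wiberg bond orders. The two forming bonds carry O4-C2 with a bond order of 0.28 at the saddle and H4-O1 with a bond order of 0.56. The two breaking bonds carry C2-N8 with a bond order of 0.82 and O4-H4 with a bond order of 0.27. And on the acetate, what about the bond from C9 to the oxygen that receives H4? The computation yields C9-O1 with a bond order of 1.29.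

For the energies that come next, keep in mind the setting: gas-phase electronic energy, with barriers counted from the path's first minimum. The structures and energies were produced by a neural network potential named OrbMol v2. The potential aims to copy ωB97M-V with def2-TZVPD. A small network taught on like steps at the potential's target DFT level adjusted the electronic energies and left the geometries unchanged. So how high is it? The computation yields a 7.3 kcal/mol barrier. And where does the step finish? You arrive at an energy of reaction of -13.9 kcal/mol between the path's two minima, with the products together as one complex. The start is one located arrangement of the partners, in one conformer, which need not be the lowest. Zero-point energy is missing from the electronic energies, while a hydrogen moves in this step. At the end of this path the pyridine has left the carbon; a shallow tetrahedral adduct on the way is not ruled out at the reference level.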